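Student: What happens to this ring closure when the trifluoromethyl group on the alkyne is replaced by a cyclopropyl group?

Tutor: Let us begin with what stays the same. Both reactions start from `C[C:8](=[O:3])[CH:9]=[C:4]=[O:5]`. O3 is the carbonyl oxygen on C8, and C4 is the carbon that carries O5 and is doubly bonded to C9. Both reactions join this molecule to a terminal alkyne, and for the trifluoromethyl member the step is drawn as `C[C:8](=[O:3])[CH:9]=[C:4]=[O:5].FC(F)(F)[C:7]#[CH:2]>>C[c:8]1[o:3][c:7](C(F)(F)F)[cH:2][c:4](=[O:5])[cH:9]1`. The bonds O3-C7 and C4-C2 form, and a ring closes. In the product `C[c:8]1[cH:9][c:4](=[O:5])[cH:2][c:7](C(F)(F)F)[o:3]1`, O3 stands between C7 and C8, and C4 stands between C2 and C9.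

Now for what changes, which is one group on C7: trifluoromethyl in `FC(F)(F)[C:7]#[CH:2]`, cyclopropyl in `C1CC1[C:7]#[CH:2]`. C7 gains a bond in this step, and the group stands directly on that atom. C2 is its neighbour and gains the other new bond. That leaves three questions for us. How high is the barrier with each group? How far has each new bond come at the transition state? What charges do the reacting atoms carry there?

Take the energies to begin with: barriers are counted from the separated molecules; unless something else is named they are given in electronic energy, in the gas phase, at ωB97M-V/def2-TZVP//B3LYP-D3(BJ)/def2-SVP. In the calculation, from the trifluoromethyl member to the cyclopropyl member the barrier in electronic energy above the separated molecules at ωB97M-V/def2-TZVP//B3LYP-D3(BJ)/def2-SVP in the gas phase goes down by 4.9 kcal/mol, from 22.7 kcal/mol to 17.8 kcal/mol.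

For the transition states we need a common scale: by bond order is meant the Wiberg bond order in the IAO basis, by charge the IAO charge, at B3LYP-D3(BJ)/def2-SVP. The group sits on C7, so we look at O3-C7 and ask how far it has come. Here, the share of its change in bond order that O3-C7 has made at the transition state of the trifluoromethyl member, 20%, is larger than that at the transition state of the cyclopropyl member, 5%. Then we turn to C4-C2, the bond at the neighbouring carbon, where the share of its change in bond order that C4-C2 has made at the transition state of the trifluoromethyl member, 24%, is smaller than that at the transition state of the cyclopropyl member, 41%. Within the cyclopropyl member, at the transition state of the cyclopropyl member, O3-C7 is less advanced than C4-C2. Across the pair, the transition state is early in both members.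

What about the charges? At the two ends of O3-C7, the charge on O3 at the transition state of the cyclopropyl member, -0.48 e, is more negative than that at the transition state of the trifluoromethyl member, -0.41 e, and the charge on C7 at the transition state of the trifluoromethyl member, 0.03 e, is more negative than that at the transition state of the cyclopropyl member, 0.14 e. At the two ends of C4-C2, the charge on C4 at the transition state of the trifluoromethyl member, 0.45 e, is more positive than that at the transition state of the cyclopropyl member, 0.40 e, and the charge on C2 at the transition state of the trifluoromethyl member, -0.24 e, and that at the transition state of the cyclopropyl member, -0.23 e, are about the same.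

Where does each reaction end? Comparing the two, the reaction energy in electronic energy between the separate, relaxed molecules of the two sides at ωB97M-V/def2-TZVP//B3LYP-D3(BJ)/def2-SVP in the gas phase for the cyclopropyl member, -58.2 kcal/mol, is higher than that for the trifluoromethyl member, -60.3 kcal/mol. For the method that produced the geometries, the barrier in electronic energy above the separated molecules at B3LYP-D3(BJ)/def2-SVP in the gas phase for the cyclopropyl member, 10.2 kcal/mol, is lower than that for the trifluoromethyl member, 14.7 kcal/mol.

Does the share of bond-order change made by O3-C7 go along with the barrier here?

In this pair the lower barrier in electronic energy above the separated molecules at ωB97M-V/def2-TZVP//B3LYP-D3(BJ)/def2-SVP in the gas phase goes with the smaller share of its change in bond order that O3-C7 has made at the transition state.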